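`C[C:1]#[N+:3][N-:6]/[C:4](C)=[N:8]/C(F)(F)F`

Which bonds have to be made, and which broken, between C1, N3, N6, C4 and N8? Read them off the reaction as drawn: `C[C:1]#[N+:3][N-:6]/[C:4](C)=[N:8]/C(F)(F)F>>C[c:1]1[n:3][n:6][c:4](C)[n:8]1C(F)(F)F`. The step drawn here, read from left to right, is a ring closure of an N-imidoyl nitrile imine to a 4H-1,2,4-triazole.

On the left you have one open-chain molecule, with C1 at one end of the reacting stretch and N8 at the other. N3 carries a formal plus charge and N6 a formal minus charge. On the right you have one neutral molecule built around a five-membered ring. What is new on the product side? The bond C1-N8 forms, and it closes the ring. What is gone? No atom leaves, and the drawing breaks no link between two atoms. Write the ring with localised bonds and you can follow the changes of drawn order. C1-N3, triple on the left, drops to a double bond. N6-C4, single on the left, rises to a double bond. C4-N8, double on the left, drops to a single bond. The formal charges on N3 and N6 have no counterpart on the right. And what sits at the reacting atoms? C1 bears a methyl group, C4 bears a methyl group as well, and N8 bears the trifluoromethyl group, which is the substituent on the ring nitrogen of the product.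

The class is one in which one molecule becomes another; a single level serves throughout, B3LYP-D3(BJ)/def2-SVP in the gas phase, for geometries and harmonic frequencies too; both reaction energies are differences between the reactant and the product, each at its lowest located minimum, product side less reactant side. This step has an electronic reaction energy of -42.6 kcal/mol; with zero-point energy it stands at -40.5 kcal/mol: a correction of +2.1 kcal/mol. Zero-point energy is what vibrations hold even at absolute zero; the number of molecules stays the same, so no free motion is traded for vibration: the correction comes from vibrations that have grown stiffer or softer. For the 14,077 computed steps of whatever class in which one molecule becomes another, the largest with 26 non-hydrogen atoms, the correction has a median of 0.0 kcal/mol, and four in five lie between -0.9 kcal/mol and +1.8 kcal/mol; a step of an unknown class can go by its electronic reaction energy alone, give or take 1.8 kcal/mol. Within the class, over 33 counted steps, the correction has its median at +2.3 kcal/mol; +2.1 kcal/mol to +2.9 kcal/mol holds four of five; this step's own correction lies at the lower end of that range. The reaction energy with zero-point energy of a further step of this class is estimated by its electronic reaction energy plus 2.3 kcal/mol, the margin being 0.6 kcal/mol, as far as that range reaches from the median; neither margin says how accurate a reaction energy is at this level: each measures the spread of the correction. Worked on this step, the rule by the count of molecules keeps -42.6 kcal/mol; computed: -40.5 kcal/mol; 2.1 kcal/mol apart, outside the count's margin of 1.8 kcal/mol. The class's rule, worked likewise: -42.6 kcal/mol plus 2.3 kcal/mol gives -40.3 kcal/mol, 0.2 kcal/mol from the computed -40.5 kcal/mol, inside the class's margin of 0.6 kcal/mol; of the two the class's rule lands nearer.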